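`O=[C:2]1[CH:9]=[CH:8][C@H:1]1Oc1ccccc1>>O=[C:2]=[CH:9]/[CH:8]=[CH:1]\Oc1ccccc1`

`C[Si](C)(C)[C@@H:1]1[CH:8]=[CH:9][C:2]1=O>>C[Si](C)(C)/[CH:1]=[CH:8]\[CH:9]=[C:2]=O`

The two reactions shown share their class: either one, taken from left to right as drawn, is an electrocyclic ring opening of a cyclobutenone to a vinylketene.

One change separates the two drawings, the group on C1: the phenoxy member has a phenoxy group there, the trimethylsilyl member a trimethylsilyl group. Left-hand side, in each reaction: a cyclobutenone, a four-membered ring with a ketone carbonyl and one ring double bond. Reading round that ring, C2 bears the carbonyl oxygen, C9 and C8 are the two alkene carbons, and C1 is the saturated stereocentre bonded to both C2 and C8. Right-hand side: an open-chain vinylketene, with the oxygen, C2, C9, C8 and C1 in a row and the group at the C1 end.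

Bond changes, the same in both members: C2-C1 breaks. C2-C9 rises to a double bond, which leaves C2 with two double bonds, one to oxygen and one to C9. C8-C1 rises to a double bond, and C9-C8 drops to a single bond.

The group sits directly on C1, an atom whose bonds change, on both sides. The phenoxy member attaches it through oxygen, the trimethylsilyl member through silicon. On the left, C1 is one end of the bond that breaks; on the right, C1 is double-bonded to C8, and the group is drawn on the same side of that double bond as C9.

The four numbers rest on the structures optimised at B3LYP-D3(BJ)/def2-SVP; one definition serves both members: right-hand side less left-hand side, taken between the reactant and the product, each at its lowest located minimum; what is compared throughout is the electronic reaction energy in the gas phase; lower means further towards the negative; at 1.0 kcal/mol or less apart, two reaction energies are too close to call.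

The phenoxy member has a reaction energy of -10.1 kcal/mol at B3LYP-D3(BJ)/def2-SVP, the trimethylsilyl member one of -4.9 kcal/mol: the phenoxy member is lower in reaction energy by 5.2 kcal/mol.

Taken at ωB97M-V/def2-TZVP, the reaction energy is -6.3 kcal/mol in the phenoxy member's case and -2.1 kcal/mol in the trimethylsilyl member's: the phenoxy member is lower in reaction energy by 4.2 kcal/mol.

Run the trimethylsilyl member's reaction forwards and the phenoxy member's backwards, on paper: the energy of that exchange is the trimethylsilyl member's reaction energy less the phenoxy member's.

Between B3LYP-D3(BJ)/def2-SVP and ωB97M-V/def2-TZVP the shifts in reaction energy are +3.8 kcal/mol for the phenoxy member, +2.8 kcal/mol for the trimethylsilyl member; the difference was +5.2 kcal/mol and becomes +4.2 kcal/mol: a change of 1.0 kcal/mol.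

In this class, where 350 pairs of 307 reactions are counted, signs aside, the median is 2.2 kcal/mol for a reaction energy's shift and 0.8 kcal/mol for a difference's change, and 1.4 kcal/mol bounds the change in eight pairs out of ten; a lower member can be named at B3LYP-D3(BJ)/def2-SVP in 259 pairs: at ωB97M-V/def2-TZVP the same member is lower in 214, the other in none, and the call is too close in 45; this pair was itself counted.

In the case of one more pair from this class, take the difference at ωB97M-V/def2-TZVP to be its value at B3LYP-D3(BJ)/def2-SVP: within 1.4 kcal/mol of that value eight times out of ten; in 214 of the 259 ranked pairs the lower member stays the same; the 0.8 kcal/mol of a difference compares with 2.2 kcal/mol for a reaction energy on its own: at least double; agreement between the two settings is counted; the accuracy of either level is a separate matter.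

The rule, applied to this pair, misses by 1.0 kcal/mol, within the 1.4 kcal/mol allowed; at B3LYP-D3(BJ)/def2-SVP as at ωB97M-V/def2-TZVP, the lower reaction energy belongs to the phenoxy member.

How often such an estimate holds was counted on some computed cases of the class; for further cases it may hold less often.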